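Notes for later, reading `C[CH:9]=[C:7]=O.FC(F)C[CH:5]=[O:8]>>C[C@@H:9]1[C:7](=O)[O:8][C@H:5]1CC(F)F`: C9 of the ketene carries a methyl group and one hydrogen, and C7 next to it carries one oxygen besides C9. On the other side, C5 of the aldehyde carries one hydrogen and a methylene group, and that methylene bears a difluoromethyl group.

As drawn, from left to right, this step is a [2+2] cycloaddition of a ketene with a carbonyl compound to a beta-lactone.

So the two reactants are the ketene `C[CH:9]=[C:7]=O` and the aldehyde `[O:8]=[CH:5]CC(F)F`, and the product is the beta-lactone `C[C@@H:9]1[C:7](=O)[O:8][C@H:5]1CC(F)F`, whose ring holds four atoms. Two bonds form. C9-C5 is a new bond between the methyl-bearing ketene carbon and the aldehyde carbon. C7-O8 is a new bond between the ketene's carbonyl carbon and the aldehyde oxygen. C9-C7, a double bond in the ketene, drops to a single bond. C5-O8, the carbonyl bond of the aldehyde, drops to a single bond too. On the product side, O8 is the ring oxygen, and C7 is bonded to O8 and to a carbonyl oxygen outside the ring. C9 and C5 are both drawn as stereocentres, each with one hydrogen.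

The two levels differ in how the energy is computed, not in the structures: the geometries are those of B3LYP-D3(BJ)/def2-SVP; reaction energies are differences between the separate, relaxed molecules of the two sides; all energies are electronic energies in the gas phase.

The reaction energy of this step is -35.5 kcal/mol at B3LYP-D3(BJ)/def2-SVP, -29.7 kcal/mol at B3LYP-D3(BJ)/def2-TZVP: a shift of +5.8 kcal/mol.

Over 383 counted steps of this class, the median shift is +6.3 kcal/mol, with eight of ten between +5.4 kcal/mol and +7.4 kcal/mol; among those counted, this step lies inside that span.

With a further step of this class in hand, its reaction energy at B3LYP-D3(BJ)/def2-SVP plus 6.3 kcal/mol stands for the one at B3LYP-D3(BJ)/def2-TZVP, allowing 1.1 kcal/mol (how far that span reaches from its median); such a margin covers the move from one level to the other and says nothing of the error left at the second.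

Worked on this step, -35.5 kcal/mol plus 6.3 kcal/mol makes -29.2 kcal/mol; at B3LYP-D3(BJ)/def2-TZVP the calculation gives -29.7 kcal/mol, 0.5 kcal/mol away, inside the margin.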